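In the reaction `C[CH2:1][OH:8].COc1cccc([C:6](C(F)(F)F)=[O:3])c1>>C[CH:1]=[O:8].COc1cccc([C@H:6](C(F)(F)F)[OH:3])c1`, C1 carries a methyl group, O8 and H1, and H8 sits on O8. C6 carries a trifluoromethyl group, an aryl ring with a methoxy group meta to C6, and the doubly bonded O3. As drawn, from left to right, this step is an uncatalysed transfer of two hydrogens from an alcohol to a carbonyl group.

The bonds H1-C6 and H8-O3 form, while H1-C1 and O8-H8 break. C1-O8 rises to a double bond and C6-O3 drops to a single bond. The forecaster pictured both hydrogens moving in one concerted motion. It reasoned that no metal or base holds the two oxygens together, and that the carbon-hydrogen bond of the alcohol must stretch considerably. The forecaster thought that this kind of metal-free transfer is intrinsically costly. The trifluoromethyl group was expected to make C6 unusually electrophilic and so to lower the barrier relative to a plain ketone. The forecaster also reasoned that this group destabilises the ketone far more than the resulting alcohol. The gain from reducing the ketone should then outweigh the cost of oxidising the alcohol, and the step should release energy overall.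

How high is the saddle point? Unless something else is named, an energy here is an electronic energy at ωB97M-V/def2-TZVP on geometries from B3LYP-D3(BJ)/def2-SVP in the gas phase and a barrier is counted from the separated molecules. The calculation puts the saddle point at a 26.2 kcal/mol barrier in electronic energy above the separated molecules at ωB97M-V/def2-TZVP//B3LYP-D3(BJ)/def2-SVP in the gas phase. The blind forecast of 36.0 kcal/mol for the barrier in electronic energy above the separated molecules at ωB97M-V/def2-TZVP//B3LYP-D3(BJ)/def2-SVP in the gas phase was 9.8 kcal/mol too high.

With zero-point energy, the figure is a 22.8 kcal/mol barrier in electronic energy with zero-point energy above the separated molecules at ωB97M-V/def2-TZVP//B3LYP-D3(BJ)/def2-SVP in the gas phase. Enthalpy brings a 22.2 kcal/mol barrier in enthalpy above the separated molecules at ωB97M-V/def2-TZVP//B3LYP-D3(BJ)/def2-SVP in the gas phase. The free energy of activation is the difference in Gibbs free energy between the transition state and the starting molecules, the quantity that enters the rate constant of transition state theory. The harmonic free energy gives a 35.0 kcal/mol barrier in free energy (harmonic, 1 atm) above the separated molecules at ωB97M-V/def2-TZVP//B3LYP-D3(BJ)/def2-SVP in the gas phase. Low modes after Grimme give a 36.0 kcal/mol barrier in free energy (low modes after Grimme, 1 atm) above the separated molecules at ωB97M-V/def2-TZVP//B3LYP-D3(BJ)/def2-SVP in the gas phase. The change of standard state brings a 33.1 kcal/mol barrier in free energy (harmonic, 1 M) above the separated molecules at ωB97M-V/def2-TZVP//B3LYP-D3(BJ)/def2-SVP in the gas phase. Its counterpart is a 34.1 kcal/mol barrier in free energy (low modes after Grimme, 1 M) above the separated molecules at ωB97M-V/def2-TZVP//B3LYP-D3(BJ)/def2-SVP in the gas phase.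

The structures can also stay fixed while the method changes. On the geometries optimised at B3LYP-D3(BJ)/def2-SVP, the saddle point's and those of the minima on both sides, the barrier in electronic energy above the separated molecules in the gas phase comes to 17.5 kcal/mol at B3LYP-D3(BJ)/def2-SVP, 14.9 kcal/mol at PBE0-D3(BJ)/def2-SVP, 19.9 kcal/mol at PBE0-D3(BJ)/def2-TZVP, 25.5 kcal/mol at ωB97X-D/def2-TZVP and 26.2 kcal/mol at ωB97M-V/def2-TZVP. Taking the geometry's own level as reference, from B3LYP-D3(BJ)/def2-SVP to PBE0-D3(BJ)/def2-SVP//B3LYP-D3(BJ)/def2-SVP the barrier, counted from the separated molecules, falls by 2.6 kcal/mol; both barriers are in electronic energy in the gas phase. Next, from B3LYP-D3(BJ)/def2-SVP to PBE0-D3(BJ)/def2-TZVP//B3LYP-D3(BJ)/def2-SVP the barrier, counted from the separated molecules, rises by 2.4 kcal/mol; both barriers are in electronic energy in the gas phase. Then, from B3LYP-D3(BJ)/def2-SVP to ωB97X-D/def2-TZVP//B3LYP-D3(BJ)/def2-SVP the barrier, counted from the separated molecules, rises by 8.0 kcal/mol; both barriers are in electronic energy in the gas phase.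

The continuum solvent models come last. Going from the gas phase to a conductor-like polarizable continuum model of acetonitrile at B3LYP-D3(BJ)/def2-SVP, in electronic energy, raises the barrier, counted from the separated molecules, by 2.1 kcal/mol; going from the gas phase to the SMD (solvation model based on density) continuum model of acetonitrile at B3LYP-D3(BJ)/def2-SVP, in electronic energy, raises the barrier, counted from the separated molecules, by 1.3 kcal/mol. Going from the gas phase to a conductor-like polarizable continuum model of toluene at B3LYP-D3(BJ)/def2-SVP, in electronic energy, raises the barrier, counted from the separated molecules, by 1.2 kcal/mol; going from the gas phase to the SMD (solvation model based on density) continuum model of toluene at B3LYP-D3(BJ)/def2-SVP, in electronic energy, raises the barrier, counted from the separated molecules, by 1.1 kcal/mol.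

Where does the step lead? The path ends with a reaction energy of -6.1 kcal/mol in electronic energy between the minima at the two ends of the path at B3LYP-D3(BJ)/def2-SVP in the gas phase. It also has a reaction energy of -8.2 kcal/mol in electronic energy between the minima at the two ends of the path at ωB97M-V/def2-TZVP//B3LYP-D3(BJ)/def2-SVP in the gas phase. The step shows a reaction energy of -3.9 kcal/mol in electronic energy between the separate, relaxed molecules of the two sides at ωB97M-V/def2-TZVP//B3LYP-D3(BJ)/def2-SVP in the gas phase. The blind forecast of -9.0 kcal/mol for the reaction energy in electronic energy between the separate, relaxed molecules of the two sides at ωB97M-V/def2-TZVP//B3LYP-D3(BJ)/def2-SVP in the gas phase was 5.1 kcal/mol too low.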